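Notes to self on `[H]/[N:8]=[CH:9]/C(N)[CH:2](C)[NH2:3]>>[H]/[N:3]=[C:2](\C)C(N)[CH2:9][NH2:8]`. On first seeing the structures, the forecaster thought of an intramolecular double hydrogen transfer that would move the carbon-nitrogen double bond along the chain.

What the drawings show: in the reactant `[H]/[N:8]=[CH:9]/C(N)[CH:2](C)[NH2:3]` H2 sits on C2 and H3 on N3. In the product `[H]/[N:3]=[C:2](\C)C(N)[CH2:9][NH2:8]` the former H2 sits on C9 and the former H3 on N8. C2-H2 breaks and N3-H3 breaks. C9-H2 forms and N8-H3 forms. C2-N3 rises to a double bond, and C9-N8 drops to a single bond. The reacting atoms form a ring of six at the saddle point.

The forecaster's reasoning, kept short. The forecaster pictured H3 as a proton in a comfortable six-membered arrangement between the two nitrogens. The forecaster judged the carbon-to-carbon shift of H2 to be intrinsically costly. It reasoned that H2 would carry hydridic character toward the imine carbon. With no catalyst to relay the proton, the coupled transfer was expected to need a high barrier. On position, the forecaster reasoned that the methyl-bearing imine of the product should be the stabler one by a small margin, so the saddle point should be central. On H3, the forecaster assumed two nitrogens of like basicity, so H3 should be shared about evenly. It expected the breaking N3-H3 contact to be slightly the shorter of the two, and it thought that the nitrogen transfer would be more advanced than the carbon transfer.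

Now the calculated geometry. The saddle point shows C9-H2 at 1.32 Å and N8-H3 at 1.84 Å and C2-H2 at 1.67 Å and N3-H3 at 1.06 Å at the transition state.

A definition is needed here: by bond order is meant the Wiberg bond order in the IAO basis, by charge the IAO charge, at B3LYP-D3(BJ)/def2-SVP on the data set's geometries. For the two bonds of H2 the calculation gives a C9-H2 bond order of 0.57 at the transition state and a C2-H2 bond order of 0.29. For the two bonds of H3 it gives an N8-H3 bond order of 0.14 and an N3-H3 bond order of 0.76. As shares of the change: C9-H2 has made 61% of its change in bond order, and C2-H2 has made 69% of its change in bond order. For H3: N8-H3 has made 12% of its change in bond order, and N3-H3 has made 15% of its change in bond order. Comparing the hydrogens: C2-H2 is further along than N3-H3 at the transition state, and at the transition state, N8-H3 is less advanced than C9-H2. The forecaster's guess that the nitrogen transfer would be more advanced than the carbon transfer does not hold. Over the whole set, on average the four forming and breaking bonds stand at 39% of their change in bond order at the transition state. The two carbon-nitrogen bonds of the ring come out with a C2-N3 bond order of 1.34 and a C9-N8 bond order of 1.42. For the charges on the two hydrogens the calculation gives 0.02 e on H2 and 0.26 e on H3.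

Energies next, and the convention goes with them: the level is B3LYP-D3/TZVP in the gas phase and the energies are given in electronic energy, unless something else is named; a barrier is counted from the reactant as the data set optimised it on its own. The energies are the RGD1 data set's own, at B3LYP-D3/TZVP; the set assigned the saddle point to this reaction with a trained classifier and reports no path followed from it at a DFT level; bond orders and charges are ours, at B3LYP-D3(BJ)/def2-SVP on the data set's geometries. The calculation gives a 57.6 kcal/mol barrier in electronic energy at B3LYP-D3/TZVP in the gas phase (above the reactant as the data set optimised it on its own). Between the two sides it gives a reaction energy of -3.9 kcal/mol in electronic energy at B3LYP-D3/TZVP in the gas phase (between the molecules of the two sides, each as the data set optimised it on its own). For the back reaction it gives a reverse barrier of 61.5 kcal/mol in electronic energy at B3LYP-D3/TZVP in the gas phase (above the product as the data set optimised it on its own).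

Verdicts, item by item. On the barrier: the blind forecast of 48.0 kcal/mol for the barrier in electronic energy at B3LYP-D3/TZVP in the gas phase (above the reactant as the data set optimised it on its own) came out 9.6 kcal/mol too low. On where the saddle point lies: the blind forecast that the transition state would be central does not hold: this is an early transition state. On the forming bond of H3: the blind forecast of 1.31 Å for N8-H3 at the transition state came out 0.53 Å too short. On the breaking bond of H3: the forecast of 1.25 Å for N3-H3 came out 0.19 Å too long.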